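Going through `C[C@H:2]([C:7](C(=O)C(F)(F)F)=[O:4])[Si:1](C)(C)C>>C/[CH:2]=[C:7](\C(=O)C(F)(F)F)[O:4][Si:1](C)(C)C`, one bond has to be made, Si1-O4, and one has to be broken, Si1-C2. As drawn, from left to right, this step is a 1,3-shift of a silyl group from carbon to oxygen. One molecule goes in and one comes out, with the same atoms on both sides and no formal charge on either. The reactant holds two carbonyl groups on adjacent carbons. One of them is C7 with O4. The other has no label: its carbon is bonded to C7, and it carries the trifluoromethyl group. That carbonyl and its trifluoromethyl group are drawn the same on both sides. C7 has three neighbours in the reactant: O4 through a double bond, C2 through a single bond, and that unlabelled carbonyl carbon. C2 is a stereocentre as drawn, and it carries a methyl group, one hydrogen, C7 and Si1. Si1 carries three methyl groups, and they stay on it, so the whole trimethylsilyl group changes its place. O4 has C7 as its one neighbour in the reactant. Two further bonds keep their atoms and change their order: C2-C7 rises to a double bond, and C7-O4 drops to a single bond. The product `C/[CH:2]=[C:7](/[O:4][Si:1](C)(C)C)C(=O)C(F)(F)F` is a silyl enol ether: O4 now bears Si1, and C2 has lost its stereocentre, with the methyl group and the hydrogen on the new double bond to C7. That double bond is drawn with the methyl group and O4 on opposite sides. Gas phase, electronic energies, barriers from the reactant at its lowest located minimum; the geometries come from B3LYP-D3(BJ)/def2-SVP. At B3LYP-D3(BJ)/def2-SVP this step's barrier is 35.0 kcal/mol, at ωB97M-V/def2-TZVP 32.6 kcal/mol: a move by -2.4 kcal/mol. That move has a median of -3.5 kcal/mol in its class (118 steps computed alike) and runs from -4.1 kcal/mol to -2.7 kcal/mol in eight of ten: this step lies over the upper end of that span. Add the class's median to a barrier at B3LYP-D3(BJ)/def2-SVP: in eight of ten or more of these steps the sum lay within 0.8 kcal/mol of the barrier at ωB97M-V/def2-TZVP; on a next step of the class allow for as much. For this step the sum did not come within the allowance: 31.5 kcal/mol, 1.1 kcal/mol from its barrier at ωB97M-V/def2-TZVP; without the median added the miss is 2.4 kcal/mol; this step is itself among the 118 steps counted.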